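`C[O:6][C:8][O:2]C.C[SiH3:9]`

Reading the drawing: two methoxy groups sit on the reacting carbon C8, bound through O6 and O2, and one methyl group sits on the reacting silicon Si9, which also carries three hydrogens, H9 among them: `C[O:6][C:8][O:2]C.C[SiH3:9]>>C[O:6][C@@H:8]([O:2]C)[SiH2:9]C`.

As drawn, from left to right, this step is an insertion of a singlet carbene into the Si-H bond of a hydrosilane.

The left side has two separate molecules. One is the carbene, with C8 bound to those two oxygens alone and carrying no hydrogen. The other is the hydrosilane, with Si9 as its one silicon. The right side is one molecule. In it C8 has four neighbours: O6, O2, Si9 and the former H9. Si9 there has a methyl group, two hydrogens and C8. C8-Si9 is a new bond, and C8-H9 is a new bond. Si9-H9 is gone: H9 passes from Si9 to C8.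

Reaction energies are differences between the separate, relaxed molecules of the two sides; both levels are run on one set of geometries, from B3LYP-D3(BJ)/def2-SVP; electronic energies in the gas phase are used throughout. This step's reaction energy is -42.7 kcal/mol at B3LYP-D3(BJ)/def2-SVP and -39.9 kcal/mol at B3LYP-D3(BJ)/def2-TZVP; the shift is +2.8 kcal/mol. In this class, with 39 steps counted, the median shift is +4.1 kcal/mol and eight of ten fall between +3.0 kcal/mol and +4.9 kcal/mol; this step is among those counted and lies under that span. Given a further step of the class, the reaction energy at B3LYP-D3(BJ)/def2-TZVP is estimated as the one at B3LYP-D3(BJ)/def2-SVP plus 4.1 kcal/mol, give or take 1.1 kcal/mol, that span's farthest reach from its median; what the margin covers is the shift's spread among the counted steps, not the error of either level. For this step the rule yields -42.7 kcal/mol plus 4.1 kcal/mol, that is -38.6 kcal/mol; the calculation at B3LYP-D3(BJ)/def2-TZVP has -39.9 kcal/mol; the difference, 1.3 kcal/mol, is outside the margin.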